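`C/[CH:6]=[S+:3]/[O-:2].FC(F)(F)[C:9]1=[CH:7]CCCC1`

We start with the ring of five atoms in which the bonds change: C6, S3, O2, C7 and C9. Let us put the step on the board. The step as drawn is `C/[CH:6]=[S+:3]/[O-:2].FC(F)(F)[C:9]1=[CH:7]CCCC1>>C[C@@H:6]1[S:3][O:2][C@@H:7]2CCCC[C@:9]12C(F)(F)F`. The step drawn here, read from left to right, is a 1,3-dipolar cycloaddition of a sulfine (a thiocarbonyl oxide) to an alkene.

Take the sulfine. S3 stands between C6 and O2, with a formal positive charge on S3 and a formal negative charge on O2. C6 is joined to S3 by a double bond, and C6 carries one hydrogen and a methyl group. Now the alkene. C9 and C7 are joined by the double bond of a six-membered carbon ring; C9 carries the trifluoromethyl group and C7 carries one hydrogen.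

In the drawn product the ring of five atoms is closed: C6 is bonded to C9, O2 is bonded to C7, and S3 links C6 and O2. That ring shares C7 and C9 with the six-membered ring. The trifluoromethyl group stays on C9 and the methyl group stays on C6. Two bonds form, C6-C9 and O2-C7. C6-S3 drops to a single bond. C9-C7 drops to a single bond.

Now the ground rules at the board: the level is B3LYP-D3(BJ)/def2-SVP in the gas phase and the energies are given in electronic energy, unless something else is named; a barrier is counted from the complex of the two partners. For the bonds, the bond orders are of Wiberg's kind, in the IAO basis and the charges are IAO charges.

How long are C6-C9 and O2-C7 at a point on the climb, and what is the energy there? 23% into the stretch of the path in which the bonds change, the electronic energy at B3LYP-D3(BJ)/def2-SVP in the gas phase stands at 14.1 kcal/mol above the complex of the two partners; C6-C9 is 2.56 Å long (bond order 0.12), O2-C7 is 2.35 Å long (0.13).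

Where does the transition state lie? The transition state comes at 48% of the stretch of the path in which the bonds change. For the height of that saddle point we have a barrier in electronic energy above the complex of the two partners at B3LYP-D3(BJ)/def2-SVP in the gas phase that comes to 19.5 kcal/mol. Beside it stands a barrier in electronic energy above the complex of the two partners at ωB97M-V/def2-TZVP//B3LYP-D3(BJ)/def2-SVP in the gas phase that comes to 27.6 kcal/mol.

How far have the bonds come at that saddle point? Judged by how far the bond changes have come, the transition state is early.

How many stages does the path have? The path has a single stage.

Do C6-C9 and O2-C7 change together, or one after the other? Along the path C6-C9 and O2-C7 change together.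

We look once more at C6-C9 and O2-C7: 96% into the stretch of the path in which the bonds change, the electronic energy at B3LYP-D3(BJ)/def2-SVP in the gas phase stands at 14.4 kcal/mol below the complex of the two partners; C6-C9 is 1.74 Å long (bond order 0.90), O2-C7 is 1.55 Å long (0.89).

The point at 96% of that stretch is not the path's end: its energy stands 15.3 kcal/mol above the minimum at the product end of the path. The calculation gives a reaction energy of -29.7 kcal/mol in electronic energy between the minima at the two ends of the path at B3LYP-D3(BJ)/def2-SVP in the gas phase. Oxidised sulfur needs a larger basis than def2-SVP. On the same geometries the more reliable ωB97M-V/def2-TZVP gives this step a reaction energy of -25.1 kcal/mol.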